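Groups at the reacting atoms, read off the drawing: `C[C:2](=[O:3])[C:10](c1ccccn1)=[C:6]=[O:7].CO[C:8]#[CH:5]>>CO[c:8]1[o:3][c:2](C)[c:10](-c2ccccn2)[c:6](=[O:7])[cH:5]1`. As drawn, from left to right, this step is a [4+2] cycloaddition of an alpha-oxoketene with an alkyne to a 4H-pyran-4-one.

In `C[C:2](=[O:3])[C:10](=[C:6]=[O:7])c1ccccn1`, C10 is the branching point. It carries a pyridine ring, joined through the ring carbon next to the pyridine nitrogen, along with the acetyl carbon C2 and the ketene carbon C6. C2 bears a methyl group and the carbonyl oxygen O3. C6 is bonded to C10 and O7 and to nothing else. The reacting chain of this partner has four atoms: O3, C2, C10, C6. In `[CH:5]#[C:8]OC`, the two reacting atoms are the alkyne carbons: C8 carries the methoxy group through its oxygen, and C5 carries one hydrogen.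

Two bonds form. O3-C8 is the new bond from the acetyl oxygen to the methoxy-bearing alkyne carbon, and C6-C5 is the new bond from the ketene carbon to the hydrogen-bearing alkyne carbon. No bond breaks as drawn. O3-C2 drops to a single bond, C10-C6 drops to a single bond, and C2-C10 rises to a double bond. C8-C5, a triple bond in the alkyne, is a double bond in the product. The pyridine ring, the methyl group on C2 and the methoxy group on C8 take part in no bond change.

The new ring in `CO[c:8]1[cH:5][c:6](=[O:7])[c:10](-c2ccccn2)[c:2](C)[o:3]1` has six atoms and holds O3 as its ring oxygen, between C2 with its methyl group and C8 with its methoxy group; C5 keeps its hydrogen, C6 is a ring carbonyl carbon bearing O7, and C10 bears the pyridine ring.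

Counted from the separated molecules: electronic energies, gas phase, geometries from B3LYP-D3(BJ)/def2-SVP throughout. -6.3 kcal/mol: by so much this step's barrier moves from B3LYP/def2-SVP, 14.8 kcal/mol, to B3LYP-D3(BJ)/def2-SVP, 8.5 kcal/mol. That move has a median of -5.9 kcal/mol in its class (47 steps computed alike) and runs from -7.9 kcal/mol to -5.5 kcal/mol in eight of ten: this step lies inside that span. The barrier at B3LYP/def2-SVP with the class's median added came within 2.0 kcal/mol of the barrier at B3LYP-D3(BJ)/def2-SVP in eight of ten or more of these steps: allow for as much on a next step of the class. On this step itself 14.8 kcal/mol with the median added gives 8.9 kcal/mol, 0.4 kcal/mol from the 8.5 kcal/mol at B3LYP-D3(BJ)/def2-SVP: within that allowance.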